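We put the reaction on the board: `c1ccc2cc(C[N:7]3C[C@@H]([C@@H](O)[C@H](O)[C@H]3CCCCCN)O)ccc2c1.C=C[CH2:3][Br:8]>>C=C[CH2:3][N@@+:7]1(Cc2ccc3ccccc3c2)C[C@H](O)[C@@H](O)[C@H](O)[C@H]1CCCCCN.[Br-:8]`. The forecaster pictured N7 attacking C3 from the back with bromide leaving along the same axis. In kind, the step is a displacement of halide from an alkyl halide by a tertiary amine. Let us read the drawing slowly. The substrate is a six-membered ring holding N7, with three hydroxyl groups on ring carbons, a naphthylmethyl group on N7 and, on the ring carbon beside N7, a five-carbon chain ending in an amino group. In the allyl bromide, C3 carries the bromine and stands next to the vinyl group. N7-C3 forms and C3-Br8 breaks.

Now we go through the forecaster's reasons. It reasoned that two neutral molecules would become an ion pair with nothing around them to shelter the growing charges. That cost should make the transition state late, with the carbon-bromine bond well stretched. The forecaster thought the vinyl group should help somewhat by overlapping with C3 at the saddle point. The forecaster judged that forming a quaternary centre at N7 would cost energy and would push the nitrogen-carbon distance at the saddle point somewhat longer. It argued that the ring hydroxyl groups and perhaps the terminal amino group could reach around to the departing bromide and lower the barrier, though the collinear geometry should limit this. Joining two molecules into one should then add a further cost in free energy. The forecaster concluded that the transition state would be late, with the forming bond kept somewhat long.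

Let us turn to the calculation. The source of both geometries and energies is a neural network potential, OrbMol v2. Gas-phase free energy (1 atm, 298 K, Grimme's treatment of low modes) is meant, measured from the separate molecules, save where noted. How high is this step? The step carries a 41.3 kcal/mol barrier. The blind guess of 27.0 kcal/mol for the barrier proved 14.3 kcal/mol too low. The barrier is that of one starting conformer.

We need one more definition for the bonds and the charges. GFN2-xTB gave the Wiberg bond orders and the charges. What do the two molecules do with charge? The substrate has given up charge at the transition state, and the allyl bromide has taken up charge at the transition state.

Take the bond that breaks. The allyl bromide has C3-Br8 measuring 1.96 Å at the start of the path. The saddle point shows C3-Br8 with a bond order of 0.42 at the saddle and a C3-Br8 distance of 2.63 Å at the transition state. The forecast of 2.50 Å for C3-Br8 was 0.13 Å too short.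

Now the bond that forms. The product carries N7-C3 at 1.53 Å at the end of the path. The saddle point shows N7-C3 with a bond order of 0.37 at the saddle point and an N7-C3 distance of 1.99 Å in the transition state. The forecast of 2.07 Å for N7-C3 came out 0.08 Å too long. The potential was fitted to ωB97M-V/def2-TZVPD.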